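`c1cccc2[CH2:1][CH:3](Cc12)[C:5]([N:7]([C@H:6](C)c1ccc(F)cc1)[CH2:2]c1cc(C(O)=O)ccc1)=[O:4]`

On the nitrogen N7 sit a benzylic methylene, C2, leading to a benzoic acid ring, and a branched carbon, C6, bearing a methyl and a fluorophenyl ring. The carbonyl carbon C5 holds O4 and the indane ring carbon C3. Here is the molecule: `c1cccc2[CH2:1][CH:3](Cc12)[C:5]([N:7]([C@H:6](C)c1ccc(F)cc1)[CH2:2]c1cc(C(O)=O)ccc1)=[O:4]`

The step is a rotation around the bond from carbon to nitrogen of a tertiary amide. The moving part is C5-N7, the bond joining the carbonyl carbon to that nitrogen. The energies and geometries come from a neural network potential named OrbMol v2.

Working from the drawing, the kind of step and a note on the starting form, with no number to hand, the forecaster reasoned that turning about C5-N7 must break the overlap between the nitrogen lone pair and the carbonyl. A simple tertiary amide in the gas phase, with nothing around to stabilise its polar ground state, was taken as the baseline, but this nitrogen looked crowded, with the branched C6 pressed against C3 at the outset. That strain was thought to lift the starting minimum, while at the top the nitrogen was pictured going pyramidal and its substituents leaving the amide plane, which relieved much of the crowding and put the barrier a little lower than normal. The finish was judged the more comfortable form, with C6 beside the small oxygen O4, the slimmer C2 beside C3, and the methine hydrogen of C6 lying near the oxygen. The forecaster allowed that the remote acid-bearing ring and stacking of the aryl rings could shift this balance a little. With the overlap lost at the top, C5-N7 was pictured stretching to about a single bond between a carbonyl carbon and an amine nitrogen.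

Barriers count from the first minimum, in gas-phase electronic energy. The computation shows a barrier of 15.1 kcal/mol. The barrier rests on one initial conformer. The forecast of 15.0 kcal/mol for the barrier proved 0.1 kcal/mol too low. The step ends 2.2 kcal/mol below its start. That leaves a return barrier of 17.3 kcal/mol. For the end minus the start the guess stood at -1.0 kcal/mol, 1.2 kcal/mol too high.

The torsions tell the motion. The dihedral angle O4-C5-N7-C6 runs from about 180° at the outset to 62° at the top and to about -5° at the finish. The torsion angle O4-C5-N7-C2 is about 5° at the outset, -72° at the top and about -175° at the finish. The side of O4 is held by C2 at the outset and by C6 at the finish. At the top both groups on N7 lean toward O4, one on each face of the carbonyl plane. C5-C3 turns as well on the way: the dihedral angle N7-C5-C3-C1 goes from about -60° at the outset to 58° at the top and to about 165° at the finish. Only one of the two paths over the top was calculated.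

Now look at the bonds themselves. C5-N7 runs from 1.37 Å through 1.44 Å at the top to 1.37 Å. The guess for the axis at the transition state, 1.45 Å, lay 0.01 Å too long. The total of the bond angles around N7 reads about 340° at the top, against 360° at the outset and 359° at the finish. C5-O4 is 1.23 Å at the outset, 1.20 Å at the top and 1.22 Å at the finish. OrbMol v2 approximates ωB97M-V with def2-TZVPD.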